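`CO[C:7]1=[N:5][C@H:8](OC(F)(F)F)[CH2:1]1`

Both reactants are four-membered rings built from the same atoms. C7 carries a methoxy group and is double-bonded to N5; N5 is bonded to C8, C8 to the methylene carbon C1, and C1 back to C7. In `CO[C:7]1=[N:5][C@H:8](OC(F)(F)F)[CH2:1]1` C8 bears a trifluoromethoxy group, attached through its oxygen. In `CO[C:7]1=[N:5][C@H:8](C2OCCO2)[CH2:1]1` C8 bears a dioxolanyl group, attached through a ring carbon that itself carries both ring oxygens.

Which bonds change? C1-C8 breaks and the ring opens. C1-C7 rises to a double bond, N5-C8 rises to a double bond, and C7-N5 drops to a single bond. The varied group stands on C8, an atom that loses a bond.

What should that group do to the barrier? The forecaster reasoned that an oxygen bonded directly to C8 would push a lone pair into the stretching C1-C8 bond and begin to conjugate with the forming double bond to N5. It expected the trifluoromethyl group to weaken that donation without removing it. It thought the oxygens of the dioxolanyl group would stand too far off to engage the breaking bond, leaving only the help of an ordinary alkyl substituent. The forecaster concluded that the trifluoromethoxy member should have the lower barrier, and it guessed a figure for the gap.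

How high are the two barriers? Barriers are counted from the reactant at its lowest located minimum; unless something else is named they are given in electronic energy, in the gas phase, at ωB97M-V/def2-TZVP//B3LYP-D3(BJ)/def2-SVP. The blind forecast that the trifluoromethoxy member would have the lower barrier holds: the barrier in electronic energy above the reactant at its lowest located minimum at ωB97M-V/def2-TZVP//B3LYP-D3(BJ)/def2-SVP in the gas phase for the trifluoromethoxy member, 33.8 kcal/mol, is lower than that for the 1,3-dioxolan-2-yl member, 41.4 kcal/mol. On the size of the gap, the blind forecast of 4.0 kcal/mol for the gap by which the trifluoromethoxy member would lie below the other, both barriers taken in electronic energy above the reactant at its lowest located minimum at ωB97M-V/def2-TZVP//B3LYP-D3(BJ)/def2-SVP in the gas phase, came out 3.6 kcal/mol too small. In the calculation, the barrier in electronic energy above the reactant at its lowest located minimum at ωB97M-V/def2-TZVP//B3LYP-D3(BJ)/def2-SVP in the gas phase of the trifluoromethoxy member lies 7.6 kcal/mol below that of the 1,3-dioxolan-2-yl member.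

What does each transition state look like? The group stands on C8, and the bond to ask about is C1-C8, the one that breaks. By bond order is meant the Wiberg bond order in the IAO basis, at B3LYP-D3(BJ)/def2-SVP. The share of its change in bond order that C1-C8 has made at the transition state of the 1,3-dioxolan-2-yl member, 47%, and that at the transition state of the trifluoromethoxy member, 50%, are about the same. The optimised structures have C1-C8 measuring 2.14 Å at the transition state of the trifluoromethoxy member, and C1-C8 measuring 2.17 Å at the transition state of the 1,3-dioxolan-2-yl member. And where on the path do they stand? The transition state is central in both members.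

Where does each step end? The products are the open chains `[CH2:1]=[C:7](/[N:5]=[CH:8]/OC(F)(F)F)OC` and `[CH2:1]=[C:7](/[N:5]=[CH:8]/C1OCCO1)OC`, each with a methylene end at C1. The reaction energy in electronic energy between the separate, relaxed molecules of the two sides at ωB97M-V/def2-TZVP//B3LYP-D3(BJ)/def2-SVP in the gas phase for the trifluoromethoxy member, 2.5 kcal/mol, is lower than that for the 1,3-dioxolan-2-yl member, 9.1 kcal/mol.

What does the method behind the geometries give for the two barriers? The barrier in electronic energy above the reactant at its lowest located minimum at B3LYP-D3(BJ)/def2-SVP in the gas phase for the 1,3-dioxolan-2-yl member, 38.1 kcal/mol, is higher than that for the trifluoromethoxy member, 29.2 kcal/mol.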